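What can be read off the structures before any number is asked for? The reactant `C=[C:9]([CH:1]=O)[C:2](=[O:4])O` has one alkene carbon, C9, that carries three things: a terminal methylene end, a formyl group whose carbon is C1, and a carboxylic acid group whose carbon is C2. The acid carbon C2 bears a hydroxyl group and the carbonyl oxygen O4. In the product `C=[C:9]=[C:2](O)[O:4][CH:1]=O` the formyl carbon sits on O4. Four bonds are involved. C1-O4 forms. C9-C1 breaks. C2-C9 rises to a double bond, and C2-O4 drops to a single bond. The atoms C9, C2, O4 and C1 close a ring of four atoms in the transition state. The labelled reaction is `C=[C:9]([CH:1]=O)[C:2](O)=[O:4]>>C=[C:9]=[C:2](O)[O:4][CH:1]=O`.

What would one expect from this alone? The forecaster reasoned that the formyl carbon is electrophilic, so that a lone pair on O4 would reach for it at the outset. It expected the bond from C9 to the formyl carbon to let go only as the new carbon-oxygen bond gained strength. The forecaster argued that a ring of four atoms would leave no room for a tetrahedral species to rest, so that the passage should run in a single stage. The forecaster judged that the product would be less stable than the conjugated reactant, so that the transition state should lie late. The forecaster thought that a four-centre shift of this kind would be costly, and it guessed the barrier on that ground.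

What has to be fixed before any of this can be checked? The conventions come next: the level is B3LYP-D3(BJ)/def2-SVP in the gas phase and the energies are given in electronic energy, unless something else is named; a barrier is counted from the minimum at the reactant end of the path. For the bonds, the bond orders are of Wiberg's kind, in the IAO basis.

Where do the formyl carbon and its two partners stand on the way up? The calculation gives one point on the reactant side: at 26% of the stretch of the path in which the bonds change the electronic energy at B3LYP-D3(BJ)/def2-SVP in the gas phase is 30.4 kcal/mol above the minimum at the reactant end of the path, with C1-O4 at 2.11 Å (bond order 0.12), C9-C1 at 1.70 Å (0.83). The next thing to look at is the same pair of bonds on the other side of the summit, where at 76% of that stretch the energy is 55.7 kcal/mol, with C1-O4 at 1.50 Å (bond order 0.78), C9-C1 at 2.29 Å (0.11).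

Where between these does the top lie? The calculation finds that the transition state comes at 63% of the stretch of the path in which the bonds change. On the position, the blind forecast that the transition state would be late holds: judged by how far the bond changes have come, the transition state is late.

Do the two bonds to C1 change in a sequence that can be named? The calculation finds that C9-C1 is half changed at 55% of the stretch of the path in which the bonds change, and that C1-O4 is half changed at 59% of that stretch. On the sequence, the blind forecast that C1-O4 would change before C9-C1 along the path stays open: the calculation does not settle it. On the shape of the passage, the forecast that the path would run in one stage holds: along the path the bonds change in one stage.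

How high is the summit? The calculation gives a barrier of 61.5 kcal/mol in electronic energy above the minimum at the reactant end of the path at B3LYP-D3(BJ)/def2-SVP in the gas phase. Beside it stands a barrier of 63.0 kcal/mol in electronic energy above the minimum at the reactant end of the path at ωB97M-V/def2-TZVP//B3LYP-D3(BJ)/def2-SVP in the gas phase. On the height, the blind forecast of 52.0 kcal/mol for the barrier in electronic energy above the minimum at the reactant end of the path at B3LYP-D3(BJ)/def2-SVP in the gas phase came out 9.5 kcal/mol too low.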